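In the reactant `C=[C:1](C)[C:5](C)(N)[CH2:2][N:7](N)N`, C5 is a quaternary carbon. It bears a methyl group, an amino group, the isopropenyl carbon C1 and the methylene carbon C2. C1 is the substituted carbon of a carbon-carbon double bond and also carries a methyl group. C2 is bonded to N7, and N7 carries two amino groups. The products are `C[C:5](N)=[CH2:2]` and `C=[C:1](C)[N:7](N)N`. Setting the two sides next to each other, N7-C1 forms, C1-C5 breaks and N7-C2 breaks, while C5-C2 rises to a double bond. The four reacting atoms C1, C5, C2 and N7 make up a ring of four atoms at the transition state.

The forecaster reasoned that an exchange of sigma bonds among four centres has no favourable orbital arrangement, and that the barrier should therefore be high. It thought that the amino group on C5 could donate its lone pair as C1 departs. It reasoned that N7 could use its own lone pair to bind C1, and that its two amino groups would weaken the bond to C2. The forecaster judged that these features would soften the barrier, but that the four-membered geometry and the rupture of two sigma bonds would keep it high. The forecaster pictured C1 bridging C5 and N7 like a migrating vinyl group, with the bond to C5 expected to be strongly stretched. The contact to N7 was expected to be long still, because N7 would have to free itself largely from C2 before binding. With help from the amino group, the forecaster concluded that the breaking of C1-C5 would be further along at the saddle point than the making of N7-C1.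

The saddle point and the energies are the RGD1 data set's: electronic energies at B3LYP-D3/TZVP in the gas phase, each side as the set optimised it, each molecule on its own. The set assigned the saddle point to this reaction with a trained classifier and reports no path followed from it at a DFT level. Bond orders (Wiberg, IAO basis) and IAO charges are ours, at B3LYP-D3(BJ)/def2-SVP on the set's geometries. The optimised saddle point has N7-C1 at 1.55 Å and C1-C5 at 2.24 Å and N7-C2 at 1.71 Å at the transition state. For the new bond, the forecast of 2.15 Å for N7-C1 is 0.60 Å longer than the calculated value. The forecast of 2.30 Å for C1-C5 is 0.06 Å longer than the calculated value and counts as a hit. How far has each bond come? In terms of bond order, N7-C1 has made 76% of its change in bond order, and C1-C5 has made 69% of its change in bond order. The second breaking bond shows another share: N7-C2 has made 34% of its change in bond order. At the transition state, N7-C1 is further along than N7-C2, and C1-C5 is further along than N7-C2 at the transition state. The guess that N7 would largely free itself from C2 before binding C1 did not hold. Regarding the pair that share C1: the blind forecast that C1-C5 would be further along than N7-C1 at the transition state has the numbers leaning against it: the bond orders put N7-C1 ahead, though the lead is not wide enough on every measure for a firm call. As to its position between the two sides, the transition state is central. The calculation finds a barrier of 71.5 kcal/mol above the reactant. On this height, the blind forecast of 85.0 kcal/mol for the barrier lies 13.5 kcal/mol over the calculated value. The two sides differ by a 10.6 kcal/mol reaction energy. The back reaction faces a 60.9 kcal/mol reverse barrier above the separate products.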